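You begin with the bonds: in `[CH:8]#[N+:5][CH2-:4].C/[CH:3]=[N:6]/c1ccccc1>>C[C@H:3]1[CH:8]=[N:5][CH2:4][N:6]1c1ccccc1`, C8-C3 and C4-N6 have to be made, and none has to be broken outright. The step drawn here, read from left to right, is a 1,3-dipolar cycloaddition of a nitrile ylide to an imine. What are the two molecules on the left? In the nitrile ylide, C8 carries one hydrogen and a triple bond to N5, N5 carries the formal positive charge, and C4, a methylene end joined to N5, carries the formal negative charge. In the imine, C3 carries one hydrogen and a methyl group and is double-bonded to N6, and N6 carries a phenyl group. And on the right? You find one neutral molecule with a ring of five atoms. Where do the new bonds go? C8-C3 joins the hydrogen-bearing end of the ylide to the imine carbon, and C4-N6 joins the methylene end to the imine nitrogen. C3-N6 drops to a single bond. The triple bond between C8 and N5 is a double bond on the product side, and the formal charges at N5 and C4 are gone. C3 now has four different partners: a hydrogen, the methyl group, C8 and N6, and the product is drawn with this stereocentre defined. All energies are electronic energies in the gas phase; a reaction energy is the difference between the separate, relaxed molecules of the two sides; the two levels differ in how the energy is computed, not in the structures: the geometries are those of B3LYP-D3(BJ)/def2-SVP. The reaction energy of this step is -64.1 kcal/mol at B3LYP-D3(BJ)/def2-SVP, -68.0 kcal/mol at ωB97M-V/def2-TZVP: a shift of -3.9 kcal/mol. Over 45 counted steps of this class, the shift has a median of -4.8 kcal/mol, eight of ten from -5.6 kcal/mol to -3.9 kcal/mol; this step, one of those counted, lies at the upper end of that span. As to a further step of the class, the reaction energy at ωB97M-V/def2-TZVP is estimated as the one at B3LYP-D3(BJ)/def2-SVP less 4.8 kcal/mol; 0.9 kcal/mol is the margin (how far that span reaches from its median); what the margin covers is the shift's spread among the counted steps, not the error of either level. For this step the rule yields -64.1 kcal/mol less 4.8 kcal/mol, that is -68.9 kcal/mol; at ωB97M-V/def2-TZVP the calculation gives -68.0 kcal/mol, a gap of 0.9 kcal/mol, inside the margin.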